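The forecaster thought of the six reacting atoms before anything else. They stand labelled in the step as drawn: `Fc1ccccc1[C@H:2]([CH:8]=[CH2:1])[O:3][C:5](C(Cl)(Cl)Cl)=[NH:6]>>Fc1ccccc1/[CH:2]=[CH:8]/[CH2:1][NH:6][C:5](C(Cl)(Cl)Cl)=[O:3]`. As drawn, from left to right, this step is a [3,3]-sigmatropic rearrangement of an allylic imidate to an amide (the Overman type). Read off the drawing, N6-C1 forms and O3-C2 breaks. In the same step C2-C8 rises to a double bond and C8-C1 drops to a single bond, while C5-O3 rises to a double bond and N6-C5 drops to a single bond. The atoms C1, C8, C2, O3, C5 and N6 are the ones that take part. C2 carries the fluorophenyl ring, C5 carries the trichloromethyl group, and C1 is a methylene end.

The forecaster reasoned that the trichloromethyl group would leave C5 electron poor and the nitrogen a weak base. The forecaster judged that this should favour trading a carbon-oxygen single bond for a carbonyl and a new carbon-nitrogen bond. The forecaster pictured C2 as a benzylic carbon whose bond to O3 could stretch with partial positive charge stabilised by the ring. The new double bond on that carbon was expected to gain conjugation with the ring. Both effects should loosen the breaking bond more than the forming bond at the saddle point. They should also bring the barrier down from that of a plain alkyl case. The forecaster inferred a value for the barrier from these effects, and it guessed a length for each of the two bonds. The forecaster concluded that the saddle point would stand central between reactant and product, with the breaking bond shorter than the forming one.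

Now the energy. For what comes next, barriers are counted from the minimum at the reactant end of the path; unless something else is named they are given in free energy (low modes after Grimme, 1 M), in the gas phase, at ωB97M-V/def2-TZVP//B3LYP-D3(BJ)/def2-SVP. The calculation gives a barrier in free energy (low modes after Grimme, 1 M) above the minimum at the reactant end of the path at ωB97M-V/def2-TZVP//B3LYP-D3(BJ)/def2-SVP in the gas phase that comes to 30.5 kcal/mol. The blind forecast of 27.5 kcal/mol for the barrier in free energy (low modes after Grimme, 1 M) above the minimum at the reactant end of the path at ωB97M-V/def2-TZVP//B3LYP-D3(BJ)/def2-SVP in the gas phase lies 3.0 kcal/mol under the calculated value. The step as a whole carries a -20.0 kcal/mol reaction energy in free energy (low modes after Grimme, 1 M) between the minima at the two ends of the path at ωB97M-V/def2-TZVP//B3LYP-D3(BJ)/def2-SVP in the gas phase.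

Next comes the geometry. At the transition state the six reacting atoms form a chair, lying roughly as in the chair form of cyclohexane. For the new bond the target is N6-C1 at 1.45 Å at the product end of the path. The optimised saddle point has N6-C1 at 2.39 Å at the transition state. The forecast of 2.10 Å for N6-C1 is 0.29 Å shorter than the calculated value. The breaking bond begins with O3-C2 at 1.45 Å at the reactant end of the path. On this side the saddle point has O3-C2 at 2.01 Å at the transition state. The forecast of 1.98 Å for O3-C2 is 0.03 Å shorter than the calculated value and counts as a hit.

Lengths are one measure, and the electrons offer another: the bond orders are of Wiberg's kind, in the IAO basis and the charges are IAO charges, at B3LYP-D3(BJ)/def2-SVP. For the two bonds drawn as forming and breaking, the saddle point shows a bond order of 0.20 for N6-C1 at the transition state and a bond order of 0.34 for O3-C2. The imidate side of the ring has a bond order of 1.36 for C5-O3 and a bond order of 1.61 for N6-C5. The carbon side has a bond order of 1.30 for C2-C8 and a bond order of 1.63 for C8-C1. The oxygen appears as O3 with a charge of -0.33 e at the reactant end of the path and as O3 with a charge of -0.45 e at the transition state. The terminal carbon appears as C1 with a charge of -0.26 e at the reactant end of the path and as C1 with a charge of -0.16 e at the transition state.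

How far has each bond come? N6-C1 has covered 20% of the way to its product bond order, and O3-C2 has covered 61% of the way to its product bond order. The two forming and breaking bonds have made 41% of their change in bond order on average, with a synchronicity of 0.50 at the transition state. At the transition state, O3-C2 is further along than N6-C1. The path runs in one stage. On the position of the saddle point along that path, the blind forecast that the transition state would be central holds: the saddle point is central.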